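Take the groups at the reacting atoms straight from the drawing, `C[c:2]1[cH:5][cH:6]oc(=O)[cH:9]1.CC(=O)[C:7]#[CH:8]>>CC(=O)[C:7]1=[CH:8][C@@H:6]2OC(=O)[C@H:9]1[C:2](C)=[CH:5]2`. The step drawn here, read from left to right, is a Diels-Alder reaction of a 2-pyrone with an alkyne. In the pyrone `C[c:2]1[cH:5][cH:6]oc(=O)[cH:9]1`, C6 carries a hydrogen and is bonded to the ring oxygen. C9 also carries a hydrogen, and its neighbours are the lactone carbonyl carbon on one side and C2 on the other. C2 bears the methyl group, and C5, between C2 and C6, carries a hydrogen. In the alkyne `[CH:8]#[C:7]C(C)=O`, C7 bears the acetyl group and C8 is the terminal carbon with its hydrogen.

The pyrone is a six-membered ring of five carbons and one oxygen, and the lactone group is part of that ring. As drawn, it has two ring double bonds, C9-C2 and C5-C6, and the diene runs over C9, C2, C5 and C6. The two ends of that diene, C9 and C6, are the atoms that take up the alkyne. The labels fix the pairing: C9 meets C7, the carbon with the acetyl group, and C6 meets C8, the terminal carbon. Two bonds form, C9-C7 and C6-C8, and no bond is drawn as breaking. The other changes stay among the same atoms. C9-C2 drops to a single bond, and C5-C6 drops to a single bond as well. C2-C5 rises to a double bond. C7-C8, a triple bond in the alkyne, drops to a double bond.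

The product `CC(=O)[C:7]1=[CH:8][C@H:6]2[CH:5]=[C:2](C)[C@@H:9]1C(=O)O2` keeps every atom of both partners. In it, C6 and C9 are bridgeheads, each with a hydrogen and four single bonds. Three bridges of two atoms each join them. One is the ring oxygen with the carbonyl carbon, and the lactone group stays whole there. One is C8 and C7, with the acetyl group on C7. The third is C5 and C2, with the methyl group on C2.

A bond's progress is the share made of its change in Wiberg bond order from end to end of the path; the energies, electronic, in the gas phase, at B3LYP-D3(BJ)/def2-SVP, count from the complex of the two partners. The barrier comes to 23.3 kcal/mol, the reaction energy to -32.1 kcal/mol. The saddle point has C9-C7 at 2.38 Å (bond order 0.25) and C6-C8 at 2.06 Å (bond order 0.42). There the two forming bonds have come 34% of their way on the mean; in its class, 375 steps computed alike, the median is 33% and eight of ten lie between 31% and 34%: this step lies at the upper edge of that span, within a point of its end. Of these steps the half with a reaction energy of -32.2 kcal/mol or under has its saddle points at a median of 32%, the other half at 34%: in this class the bonds have come less far at the saddle points of the more downhill steps; this step is of the less downhill half. Taken class by class, 167 classes computed alike: the classes' saddle points lie at a median of 26% in the third with the most downhill median reaction energies (-107.9 kcal/mol to -35.0 kcal/mol), 39% in the middle third, 51% in the third at the uphill end (-7.8 kcal/mol to +38.4 kcal/mol); this step's class, at -32.2 kcal/mol, belongs to the middle third; for related steps textbooks know this direction, the more downhill the earlier the saddle point, as the Hammond postulate. On a next step of this step's class allow for 2 points to either side of the class's median: eight of ten or more of its steps lie within that; less far the more downhill that next step is.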